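What sits on the atoms that are about to react, and what has to be known before any number for this step can be trusted? The step as drawn is `N#CC[N:3]=[N+:5]=[N-:6].CO[C:4]1=[CH:2]CCC1=O>>CO[C@@:4]12C(=O)CC[C@@H:2]1[N:3](CC#N)[N:5]=[N:6]2`. In the molecule on the left, N3 carries a cyanomethyl group, N5 carries the formal positive charge and the terminal N6 the formal negative one. The other molecule is a five-membered carbon ring: C4 bears a methoxy group and is joined directly to the ketone carbon, while C2 bears one hydrogen and is joined to a ring methylene. The step drawn here, read from left to right, is a 1,3-dipolar cycloaddition of an azide to an alkene.

Which bonds have to change? N3-C2 forms and N6-C4 forms, C2-C4 drops to a single bond, and N3-N5 drops to a single bond. At the saddle point the reacting atoms form a ring of five atoms.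

A sceptic asks three things here. How high is that saddle point, what separates the two sides of the step, and how much of each answer belongs to the level of theory? Here the level is B3LYP-D3(BJ)/def2-SVP in the gas phase, energies are told in electronic energy and a barrier is measured from the separated molecules, save where something else is named. The saddle point and the minima on both sides were optimised at this level, and each other level named below is a single point on those structures.

How high, then, is the saddle point? The calculation finds a barrier that comes to 12.3 kcal/mol in electronic energy above the separated molecules at B3LYP-D3(BJ)/def2-SVP in the gas phase. And the two sides of the step? Between them stands a -24.1 kcal/mol reaction energy in electronic energy between the separate, relaxed molecules of the two sides at B3LYP-D3(BJ)/def2-SVP in the gas phase.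

What part does the dispersion term play in that barrier? At B3LYP-D3(BJ)/def2-SVP, in electronic energy, the D3(BJ) dispersion term lowers the barrier, counted from the separated molecules, by 9.0 kcal/mol. The next question is what the same basis set gives once that term is removed. The saddle point then carries a barrier that comes to 21.3 kcal/mol in electronic energy above the separated molecules at B3LYP/def2-SVP//B3LYP-D3(BJ)/def2-SVP in the gas phase. The two sides of the step come out with a -15.8 kcal/mol reaction energy in electronic energy between the separate, relaxed molecules of the two sides at B3LYP/def2-SVP//B3LYP-D3(BJ)/def2-SVP in the gas phase.

What happens on these same structures when another functional and another basis set are used at once? The saddle point carries a barrier that comes to 19.1 kcal/mol in electronic energy above the separated molecules at ωB97X-D/6-311+G(d,p)//B3LYP-D3(BJ)/def2-SVP in the gas phase. For the two sides, the step has a -27.0 kcal/mol reaction energy in electronic energy between the separate, relaxed molecules of the two sides at ωB97X-D/6-311+G(d,p)//B3LYP-D3(BJ)/def2-SVP in the gas phase. How large is the shift against the level of the geometry? With B3LYP-D3(BJ)/def2-SVP as the reference, ωB97X-D/6-311+G(d,p)//B3LYP-D3(BJ)/def2-SVP gives a barrier, counted from the separated molecules, that is 6.8 kcal/mol higher, in electronic energy in the gas phase.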